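In `C[N:5]=[C:7]=N.C[CH:8]=[O:3]>>[H]/N=[C:7]1\[O:3][CH:8](C)[N:5]1C`, a methyl group sits on N5 and a hydrogen on the second nitrogen of the carbodiimide, whose carbon C7 bears those two nitrogens alone, while the carbonyl carbon C8 of acetaldehyde carries a methyl group and a hydrogen. The steps of one class all share one pattern of changing bonds between the same elements; in this step a carbon-nitrogen bond forms, a carbon-oxygen bond forms, a carbon-nitrogen double bond becomes a single bond and a carbon-oxygen double bond becomes a single bond; the members are steps that start from two molecules, taken from a public data set and computed anew. For the class it counts which bonds change and which of them share an atom, nothing else in the molecules; no member has more than 9 non-hydrogen atoms. C7 is double-bonded to both nitrogens, and C8 is double-bonded to the aldehyde oxygen O3. The step joins the two molecules across one double bond of each. The new bond N5-C8 forms between the methylated nitrogen and the carbonyl carbon. The new bond C7-O3 forms between the carbodiimide carbon and the carbonyl oxygen. N5-C7 drops to a single bond, and C8-O3 drops to a single bond. At the saddle point the reacting atoms form a ring of four atoms. The product holds a four-membered ring of C7, O3, C8 and N5. In it, N5 carries three single bonds, to the methyl group, C7 and C8, and C8 is a saturated carbon bearing N5 and O3. C7 bears O3 and N5 in the ring and a double bond to the second nitrogen, an exocyclic imine. Barriers from the separated molecules, in electronic energy, in the gas phase, on geometries optimised at B3LYP-D3(BJ)/def2-SVP. 31.2 kcal/mol at M06-2X/def2-TZVP, 29.6 kcal/mol at ωB97M-V/def2-TZVP: this step's barrier moves by -1.6 kcal/mol between the two. That move has a median of -1.5 kcal/mol in its class (88 steps computed alike) and runs from -2.3 kcal/mol to -0.9 kcal/mol in eight of ten: this step lies inside that span. The barrier at M06-2X/def2-TZVP with the class's median added came within 0.8 kcal/mol of the barrier at ωB97M-V/def2-TZVP in eight of ten or more of these steps: allow for as much on a next step of the class. Taken as it is, this step's barrier at M06-2X/def2-TZVP misses the one at ωB97M-V/def2-TZVP by 1.6 kcal/mol; the sum with the median, 29.7 kcal/mol, is 0.1 kcal/mol off, within the allowance. This step is one of the 88 steps counted.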